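`[Pd+:5]([c:1]1c(-c2ccc(cc2)F)nc2n1ccnc2NCCN(C)C)(<-[OH:6][B-:4]([c:3]1sccc1)(O)O)<-[P:2](C(C)C)(C(C)C)C(C)C`

Next to palladium Pd5 sit a fused heteroaryl ring system joined through C1, a phosphine joined through P2 and a borate joined through O6. Here is the step: `[Pd+:5]([c:1]1c(-c2ccc(cc2)F)nc2n1ccnc2NCCN(C)C)(<-[OH:6][B-:4]([c:3]1sccc1)(O)O)<-[P:2](C(C)C)(C(C)C)C(C)C>>[Pd:5]([c:3]1cccs1)([c:1]1n2ccnc(c2nc1-c1ccc(cc1)F)NCCN(C)C)(<-[OH:6][B:4](O)O)<-[P:2](C(C)C)(C(C)C)C(C)C` P2 belongs to triisopropylphosphine. The ring system also carries a fluorophenyl group and an amine side chain. Now look at boron B4, which holds a thienyl ring through C3, the oxygen O6 and further hydroxyl groups. What happens here is the transmetalation of an aryl boronate to palladium. What changes here? C3 leaves B4 for Pd5. The source of both energies and geometries is OrbMol v2, which is a neural network potential. Where does C3 begin? C3 already touches Pd5 at the start, though the drawing shows no bond between the two. This is one step of the cycle, from a complex taken as formed.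

A forecaster looked at this drawing and saw a tight ion pair, a cationic palladium held to an anionic borate through O6. The forecaster reasoned that C3 already leaned on Pd5 opposite the phosphine, leaving mainly the shift of C3 from boron to palladium. The electron-rich thiophene ring seemed ready to transfer, its ipso carbon nucleophilic and its ring able to spread positive charge as C3-B4 stretched, while the hydroxyls made the borate a strong donor. Against this, the forecaster weighed the bulky phosphine and the heteroaryl group on C1, which crowded the square plane, and judged that P2, sitting opposite, resisted a short bond at C3. The forecaster settled on a modest barrier and placed the saddle early to mid-way, with Pd5-C3 already fairly short and C3-B4 only moderately stretched. The product, in this reasoning, quenched the charge separation, gained a strong palladium-aryl bond and released neutral boric acid, held weakly through O6 opposite C1. That weak hold and the strain of the neighbouring aryl groups tempered the gain, yet the forecaster still committed to a strongly downhill step.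

Now the calculation speaks. The measure is gas-phase electronic energy, from the first minimum, unless said otherwise. The step climbs a barrier of 7.7 kcal/mol in electronic energy. The path started from a single initial conformer. For the barrier in electronic energy the forecast stood at 10.0 kcal/mol, 2.3 kcal/mol too high. You also read 6.8 kcal/mol as the free energy of activation at 298 K (low modes after Grimme). How far downhill does the step run? The second minimum sits 4.5 kcal/mol below the first in electronic energy. On the end minus the start in electronic energy the forecaster offered -15.0 kcal/mol, which is 10.5 kcal/mol too low. In free energy at 298 K, the end minus the start is -5.7 kcal/mol. The second minimum faces a return barrier of 12.2 kcal/mol in electronic energy. The potential mimics ωB97M-V/def2-TZVPD.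

What does the saddle look like? At the saddle point the four atoms on Pd5 pair off, C3 across from P2 and O6 across from C1. The angle P2-Pd5-C3 is 176° in the transition structure and 174° in the second minimum. Now take the bonds one at a time. In the first minimum Pd5-C3 is 2.31 Å, at the saddle point 2.14 Å, in the second minimum 2.04 Å. The guess of 2.25 Å for the forming bond at the saddle point turned out 0.11 Å too long. C3-B4 goes from 1.66 Å in the first minimum to 1.97 Å in the transition state. The guess for the breaking bond at the transition state, 1.88 Å, was 0.09 Å too short. In the first minimum the angle Pd5-C3-B4 is 83°, at the transition state 79°. How does the phosphine respond? Pd5-P2 moves from 2.26 Å in the first minimum to 2.31 Å at the saddle and to 2.38 Å in the second minimum. What happens to the oxygen on boron? At the transition state B4-O6 is 1.48 Å; it is 1.54 Å in the first minimum and 1.41 Å in the second minimum. And the shape around boron? The total of the angles between the oxygens at B4 is 330° in the first minimum, 341° in the transition state and 360° in the second minimum.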